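What does "the barrier" of the step `c1cc2c(NCCCNc3n[c:1](ccn3)[Cl:6])ccnc2cc1Cl.C[NH:5]C>>C(CNc1c2ccc(Cl)cc2ncc1)CNc1ncc[c:1]([NH+:5](C)C)n1.[Cl-:6]` mean, and which numbers can stand for it?

The bond C1-N5 has to form and the bond C1-Cl6 has to break. What happens here is an attack by a neutral amine on a heteroaryl carbon that carries chlorine. C1 is a carbon of the six-membered ring with two nitrogens in the substrate `c12ccc(Cl)cc2nccc1NCCCNc1ncc[c:1]([Cl:6])n1`, and N5 is the nitrogen of the dimethylamine `C[NH:5]C`. On the product side N5 carries two methyl groups, one hydrogen and a formal positive charge, and Cl6 stands apart as a chloride anion. Two neutral molecules thus give a cation and an anion.

How high does the saddle point stand above the reactants? Does that height stay the same from one kind of energy to the next? And what happens to it when the zero of the count moves?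

Throughout this answer, values are gas-phase electronic energy, measured from the isolated molecules, unless noted. A neural network potential named OrbMol v2 supplied the geometries and energies.

Bare electronic energy comes first. The computation returns an 11.3 kcal/mol barrier, in electronic energy, above the separated molecules. The barrier is that of one initial conformer.

Free energy comes next, with the low modes treated after Grimme. In that treatment the entropy of each vibration lies between that of a harmonic oscillator and that of a free rotor, the softer the vibration the closer to the rotor, while zero-point energy and enthalpy stay harmonic. The same saddle point now carries a 25.4 kcal/mol barrier, in free energy (298 K, 1 atm, low modes after Grimme), above the separated molecules. In free energy, the barrier counted from the separated molecules is 14.1 kcal/mol above its value in electronic energy.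

From where is the barrier counted? The substrate and the dimethylamine can be taken apart from each other, or as the pair that they form. Electronic energy now gives a 15.1 kcal/mol barrier, in electronic energy, above the complex of both partners. The electronic barrier is 3.8 kcal/mol higher from the complex of both partners than from the separate molecules. Free energy, on the same count, gives a 17.4 kcal/mol barrier, in free energy, above the complex of the two partners.

Where does the step lead? This step has a reaction energy of 1.1 kcal/mol, in electronic energy, from one end of the path to the other, where the products lie together as an ion pair (from the complex, not from the separated molecules). The potential imitates ωB97M-V/def2-TZVPD. The energy of the saddle point was lowered by three tenths of a kcal/mol, to agree with DFT on related steps. A hydrogen bond that is not drawn joins a hydrogen on nitrogen of the dimethylamine to a ring nitrogen of the substrate at the end.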